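On seeing the structures, the forecaster thought of a hydride passed within one molecule and coupled to a fragmentation. The reactant is `NC(O)OC=O`, and with labels the whole step reads `N[CH:8](O)[O:6][CH:5]=O>>N[C:8](O)=[O:6].O=[CH2:5]`. As drawn, C8 carries an amino group, a hydroxyl group, the hydrogen H8 and the bridging oxygen O6, and O6 links C8 to the formyl carbon C5. In the products the former H8 sits on C5. The bond C5-H8 forms, the bond C8-H8 breaks, the bond C5-O6 breaks, and the molecule falls into `N[C:8](=[O:6])O` and `[CH2:5]=O`. The reacting atoms H8, C8, O6 and C5 close a ring of four atoms at the transition state.

The forecaster reasoned that so small a ring should make the climb costly. It reasoned that the amino and hydroxyl groups on C8 would steady the positive character left as H8 departs, and that this should ease the climb. The forecaster judged the formyl carbon to be a ready taker of hydride. It thought that the cost of cleaving the ester-type carbon-oxygen link would be repaid by the new carbonyl group at C8. The barrier was therefore expected to lie below that of an unassisted shift of this kind. For the geometry, the forecaster pictured H8 roughly midway between the two carbons, and it reasoned that both partial bonds would be stretched. The forecaster assumed a stabilised donor carbon, so it expected the contact of H8 to C8 to be a little shorter than the one to C5. The transition state was expected to be central.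

Geometry comes before energy here. In the optimised reactant the hydrogen is held by C8-H8 measuring 1.11 Å at the reactant end of the path. At the saddle point the new contact appears as C5-H8 measuring 1.40 Å at the transition state. For this forming contact, the forecast of 1.38 Å for C5-H8 came out 0.02 Å too short, which counts as a hit. The old contact to the donor carbon is found as C8-H8 measuring 1.48 Å. The forecast of 1.32 Å for C8-H8 came out 0.16 Å too short. The ester link enters the path as C5-O6 measuring 1.33 Å at the reactant end of the path. The optimised saddle point has C5-O6 measuring 1.53 Å at the transition state.

How far has each bond come at that point? A convention is needed for this question: by bond order is meant the Wiberg bond order in the IAO basis, by charge the IAO charge, at B3LYP-D3(BJ)/def2-SVP. For the two bonds to hydrogen, C5-H8 stands at 48% of its change in bond order at the transition state, and C8-H8 stands at 60% of its change in bond order. For the carbon-oxygen link, C5-O6 stands at 39% of its change in bond order. The average is also available: on average the three forming and breaking bonds stand at 49% of their change in bond order. On where the saddle point lies, the blind forecast that the transition state would be central holds: the saddle point is central. The course of the path can be stated as well: along the path the bonds change in one stage, and along the path C8-H8 and C5-H8 change together.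

The charges on the migrating hydrogen can be set side by side. The analysis places 0.12 e on H8 at the reactant end of the path and -0.01 e on H8 at the transition state. For the carbon that gives it up, the corresponding values are 0.37 e on C8 at the reactant end of the path and 0.54 e on C8 at the transition state.

What remains is the height of the climb, and here a second convention applies: unless something else is named, an energy here is an electronic energy at ωB97M-V/def2-TZVP on geometries from B3LYP-D3(BJ)/def2-SVP in the gas phase, and a barrier is counted from the minimum at the reactant end of the path. The overall balance of the step is a reaction energy in electronic energy between the minima at the two ends of the path at ωB97M-V/def2-TZVP//B3LYP-D3(BJ)/def2-SVP in the gas phase that comes to -4.5 kcal/mol. Two other functionals serve as a check on the same geometries. One of them yields a 54.6 kcal/mol barrier in electronic energy above the minimum at the reactant end of the path at B3LYP-D3(BJ)/def2-SVP in the gas phase. The other yields a 57.8 kcal/mol barrier in electronic energy above the minimum at the reactant end of the path at M06-2X/def2-TZVP//B3LYP-D3(BJ)/def2-SVP in the gas phase. The reference treatment returns a 56.6 kcal/mol barrier in electronic energy above the minimum at the reactant end of the path at ωB97M-V/def2-TZVP//B3LYP-D3(BJ)/def2-SVP in the gas phase. Against that value, the blind forecast of 38.0 kcal/mol for the barrier in electronic energy above the minimum at the reactant end of the path at ωB97M-V/def2-TZVP//B3LYP-D3(BJ)/def2-SVP in the gas phase came out 18.6 kcal/mol too low.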